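Read the drawing with me, and start with the groups on the reacting atoms: `CC(O)[C:5](=O)[C:7](=[O:1])[N:3](C)C>>[O+:1]#[C-:7].CC(O)[C:5](=O)[N:3](C)C`. Sorted by what happens to the bonds, this step stands with steps that start from one molecule, from a public data set, recomputed at one level, in which likewise a carbon-nitrogen bond forms, a carbon-carbon bond breaks, a carbon-nitrogen bond breaks and a carbon-oxygen double bond becomes a triple bond. For the class it counts which bonds change and which of them share an atom, nothing else in the molecule; no member has more than 10 non-hydrogen atoms.

What do you have on the left? One molecule, with two carbonyl groups on adjacent carbons. C7 carries a double bond to O1 and a single bond to N3. N3 carries two methyl groups, and this end of the molecule is a dimethylamide group. C5, the neighbour of C7, is a ketone carbon: it has a double bond to an oxygen that bears no label, and a single bond to a carbon that holds a hydroxyl group and a methyl group. Notice that C5 and C7 are joined directly, while N3 and C5 share no bond on this side of the arrow.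

Which bonds change? Four of them: one forms, two break and one changes its order. C5-C7 breaks. N3-C7 breaks. N3-C5 forms. C7-O1 rises to a triple bond.

And at the saddle point? There N3, C5 and C7 form a ring of three atoms, and O1 lies outside it.

How many molecules stand on the right? Two. C7 and O1 make up carbon monoxide, drawn with a formal negative charge on C7 and a formal positive charge on O1. In the other product, C5 now bears N3 and has become an amide carbon.

The two barriers are taken from the minimum at the reactant end of the path; one level serves throughout, B3LYP-D3(BJ)/def2-SVP in the gas phase, for geometries and harmonic frequencies too; in this class one molecule passes through the saddle point. A barrier with zero-point energy is the electronic barrier plus the change in the energy that vibrations retain at absolute zero. This step has an electronic barrier of 61.2 kcal/mol; with zero-point energy it stands at 59.3 kcal/mol: a correction of -1.9 kcal/mol. 61 steps of the class are counted: their median correction is -3.0 kcal/mol, and four of five run from -3.6 kcal/mol to -2.3 kcal/mol; this step's correction lies over that range. The rule to carry over: electronic barrier less 3.0 kcal/mol gives the barrier with zero-point energy, within 0.7 kcal/mol for at least four in five counted steps. What the median correction gives here, 58.2 kcal/mol, misses the computed 59.3 kcal/mol by 1.1 kcal/mol: outside the margin.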